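Bonds to make and break in `C/[N:4]=[N+:1](\C)[N-:2]c1cc(F)cc(F)c1.[CH:6]#[CH:8]>>C[N:4]1[N:1](C)[N:2](c2cc(F)cc(F)c2)[CH:8]=[CH:6]1`: N4-C6 and N2-C8 form, and no bond breaks outright. As drawn, from left to right, this step is a 1,3-dipolar cycloaddition of an azimine to an alkyne.

Start with the azimine, `C/[N:4]=[N+:1](\C)[N-:2]c1cc(F)cc(F)c1`, which has three nitrogens in a row: N4, N1 and N2. N4 is an end of that chain, carries a methyl group and is drawn double-bonded to N1. N1, the middle nitrogen, carries the second methyl group and the formal plus charge. N2, the other end, carries the formal minus charge and the aryl group, a phenyl ring with fluorine at both meta positions. The partner is plain acetylene, `[CH:6]#[CH:8]`: C6 and C8 each bear one hydrogen and are joined by a triple bond. Its two ends are the same as drawn. The labels put C6 on N4, the methyl end of the chain, and C8 on N2, the aryl end.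

Two drawn bonds change alongside the new ones: N4-N1 drops to a single bond, and C6-C8 drops from a triple to a double bond. N1-N2 is drawn single on both sides of the arrow. None of the bonds to the methyl groups, the aryl ring or the fluorines changes.

What is new in `C[N:4]1[CH:6]=[CH:8][N:2](c2cc(F)cc(F)c2)[N:1]1C` is a five-membered ring of three nitrogens and two carbons, closed by N4-C6 and N2-C8, with C6-C8 as its one double bond and no formal charge on N1 or N2. Each ring carbon keeps its hydrogen, N4 and N1 keep their methyl groups, and N2 keeps the aryl group.

Electronic energies in the gas phase, barriers from the separated molecules; both levels on geometries from B3LYP-D3(BJ)/def2-SVP. This step's barrier is 12.5 kcal/mol at B3LYP-D3(BJ)/def2-SVP and 15.7 kcal/mol at ωB97M-V/def2-TZVP: it moves by +3.2 kcal/mol. That move has a median of +6.0 kcal/mol in its class (279 steps computed alike) and runs from +3.8 kcal/mol to +7.3 kcal/mol in eight of ten: this step lies under the lower end of that span. The barrier at B3LYP-D3(BJ)/def2-SVP with the class's median added came within 2.2 kcal/mol of the barrier at ωB97M-V/def2-TZVP in eight of ten or more of these steps: allow for as much on a next step of the class. On this step itself 12.5 kcal/mol with the median added gives 18.5 kcal/mol, 2.8 kcal/mol from the 15.7 kcal/mol at ωB97M-V/def2-TZVP: outside that allowance; without the median added the miss is 3.2 kcal/mol; this step is itself among the 279 steps counted.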